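Start, everyone, with what sits on the reacting atoms in this drawing: `O=[C:3]=[CH:6]Cl.C1CC1[CH:1]=[O:9]>>O=[C:3]1[C@H:6](Cl)[C@H:1](C2CC2)[O:9]1`. In the ketene, C3 is the central carbon: it carries the oxygen and has a double bond to C6. C6 is the terminal carbon, and it carries the chlorine and a hydrogen. In the aldehyde, C1 carries a hydrogen and the cyclopropyl ring, and O9 is the carbonyl oxygen on C1. No bond of the cyclopropyl ring changes in the drawing, and the chlorine stays on C6.

Now compare the two sides. Two bonds form, C6-C1 and C3-O9. C6-C3 drops to a single bond, and C1-O9 drops to a single bond. The drawn product holds a four-membered ring. The step drawn here, read from left to right, is a [2+2] cycloaddition of a ketene with a carbonyl compound to a beta-lactone.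

What would you expect from these structures alone? Listen to a forecaster who had nothing but the structures to go on. The forecaster reasoned that C3 should be strongly electrophilic. It reasoned that O9 would be the nucleophilic end of the carbonyl group. The forecaster concluded that the lone pair of O9 should attack C3 as the opening event. That attack would leave negative charge on C6 and positive character on C1, and C6-C1 would then close the ring. The chlorine on C6 should stabilise the negative charge. The cyclopropyl group on C1 should stabilise the positive character. The forecaster thought both effects would favour the oxygen-first sequence.

How many stages should the path have? The forecaster judged that the charge-separated form would be no true intermediate. A single transition state should therefore carry the reaction through one stage. And where should that transition state lie? At that point C3-O9 should be largely formed and C6-C1 should still be long. The forecaster inferred that the transition state would sit in the middle of the path, neither reactant-like nor product-like. The forecaster argued that the chlorine should also lower the barrier.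

Now you can turn to the calculation. Conventions come next: what follows is electronic energy at B3LYP-D3(BJ)/def2-SVP in the gas phase wherever nothing else is named, with each barrier counted from the complex of the two partners. One more thing for you to keep in mind: by bond order is meant the Wiberg bond order in the IAO basis.

Walk the path now with your eye on two pairs of atoms, C6 with C1 and C3 with O9. What do those pairs look like at the opening stop? At 26% of the stretch of the path in which the bonds change the electronic energy at B3LYP-D3(BJ)/def2-SVP in the gas phase is 21.4 kcal/mol above the complex of the two partners, with C6-C1 at 2.44 Å (bond order 0.21), C3-O9 at 1.73 Å (0.47).

Where does the saddle point lie on that stretch? The transition state lies at 28% of the stretch of the path in which the bonds change. How high is it? That saddle point carries a 21.6 kcal/mol barrier in electronic energy above the complex of the two partners at B3LYP-D3(BJ)/def2-SVP in the gas phase. Next to it stands a 24.1 kcal/mol barrier in electronic energy above the complex of the two partners at ωB97M-V/def2-TZVP//B3LYP-D3(BJ)/def2-SVP in the gas phase. On the height, the blind forecast of 22.0 kcal/mol for the barrier in electronic energy above the complex of the two partners at B3LYP-D3(BJ)/def2-SVP in the gas phase came out 0.4 kcal/mol too high, which counts as a hit. As for the place of the saddle point, the blind forecast that the transition state would be central does not hold: judged by how far the bond changes have come, the transition state is early. The forecast that the path would run in one stage holds: the path has a single stage.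

Do the two new bonds change together or one after the other? C3-O9 reaches half of its change at 29% of the stretch of the path in which the bonds change, and C6-C1 reaches half of its change at 41% of that stretch. The blind forecast that C3-O9 would change before C6-C1 along the path has the numbers leaning in its favour: they put C3-O9 ahead, though not by enough on every measure for a firm call.

Now go on along the path and look at the same two pairs of atoms once more. At 75% of the stretch of the path in which the bonds change the electronic energy at B3LYP-D3(BJ)/def2-SVP in the gas phase is 1.3 kcal/mol below the complex of the two partners, with C6-C1 at 1.70 Å (bond order 0.87), C3-O9 at 1.40 Å (0.95). At 75% of that stretch the path is not yet at its end: the energy there lies 26.1 kcal/mol above the minimum at the product end of the path. The calculation gives a -27.4 kcal/mol reaction energy in electronic energy between the minima at the two ends of the path at B3LYP-D3(BJ)/def2-SVP in the gas phase.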